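`[N-:5]=[N+:8]=[O:2].CN(C)C(=O)[CH:1]=[CH2:4]`

On the alkene, C1 carries the dimethylamide group through its carbonyl carbon, while C4 is a bare methylene end. In nitrous oxide, N8 sits in the middle with the formal plus charge, N5 is the end nitrogen with the formal minus charge, and O2 is the other end.

The step as drawn is `[N-:5]=[N+:8]=[O:2].CN(C)C(=O)[CH:1]=[CH2:4]>>CN(C)C(=O)[C@@H:1]1[N:5]=[N:8][O:2][CH2:4]1`.

O2-C4 forms, N5-C1 forms, and C4-C1 and N8-O2 each drop to a single bond, so a ring of five atoms closes.

As drawn, from left to right, this step is a 1,3-dipolar cycloaddition of nitrous oxide to an alkene.

The forecaster reasoned that nitrous oxide was a poor dipole with low filled orbitals and high empty ones. It reasoned that bending so small and stable a molecule would cost a great deal in the transition state. The forecaster thought that the filled orbital of the dipole should feed the empty orbital of the alkene, and that the end nitrogen would best reach C4. With N5 headed for C1, the barrier should sit somewhat above the best arrangement. The forecaster expected the reaction to run downhill, since the strong bonding of nitrous oxide would be traded for two ordinary single bonds and a nitrogen-nitrogen double bond.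

How high is the climb? One saddle point can be quoted as several numbers, all of them correct, and a practical reader has to know which one is on the page.

The level is ωB97M-V/def2-TZVP//B3LYP-D3(BJ)/def2-SVP in the gas phase, the energies are given in electronic energy and a barrier is counted from the separated molecules, unless something else is named.

For this pair, the calculation arrives at a barrier that comes to 26.0 kcal/mol above the separated molecules, in electronic energy at ωB97M-V/def2-TZVP//B3LYP-D3(BJ)/def2-SVP in the gas phase.

The blind forecast of 27.0 kcal/mol for the barrier in electronic energy above the separated molecules at ωB97M-V/def2-TZVP//B3LYP-D3(BJ)/def2-SVP in the gas phase lies 1.0 kcal/mol over the calculated value and counts as a hit.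

Next on the ladder comes zero-point energy, with a barrier that comes to 27.3 kcal/mol above the separated molecules, in electronic energy with zero-point energy at ωB97M-V/def2-TZVP//B3LYP-D3(BJ)/def2-SVP in the gas phase.

The enthalpy of activation is the heat that must be supplied at constant pressure to take the separated molecules up to the saddle point. For that quantity the ladder has a barrier that comes to 26.3 kcal/mol above the separated molecules, in enthalpy at ωB97M-V/def2-TZVP//B3LYP-D3(BJ)/def2-SVP in the gas phase.

Free energy is the figure a synthetic chemist tends to reach for, and its plain version stands as a barrier that comes to 38.8 kcal/mol above the separated molecules, in free energy (harmonic, 1 atm) at ωB97M-V/def2-TZVP//B3LYP-D3(BJ)/def2-SVP in the gas phase.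

Handling the low modes separately leaves a barrier that comes to 38.7 kcal/mol above the separated molecules, in free energy (low modes after Grimme, 1 atm) at ωB97M-V/def2-TZVP//B3LYP-D3(BJ)/def2-SVP in the gas phase.

A new standard state then brings a barrier that comes to 36.9 kcal/mol above the separated molecules, in free energy (harmonic, 1 M) at ωB97M-V/def2-TZVP//B3LYP-D3(BJ)/def2-SVP in the gas phase.

The final rung, with both changes in place, is a barrier that comes to 36.8 kcal/mol above the separated molecules, in free energy (low modes after Grimme, 1 M) at ωB97M-V/def2-TZVP//B3LYP-D3(BJ)/def2-SVP in the gas phase.

Where does the step lead?

The step has a -11.7 kcal/mol reaction energy between the separate, relaxed molecules of the two sides, in electronic energy at ωB97M-V/def2-TZVP//B3LYP-D3(BJ)/def2-SVP in the gas phase.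

The blind forecast of -17.0 kcal/mol for the reaction energy in electronic energy between the separate, relaxed molecules of the two sides at ωB97M-V/def2-TZVP//B3LYP-D3(BJ)/def2-SVP in the gas phase lies 5.3 kcal/mol under the calculated value.

The path has a -7.6 kcal/mol reaction energy between the minima at the two ends of the path, in electronic energy at ωB97M-V/def2-TZVP//B3LYP-D3(BJ)/def2-SVP in the gas phase.

The path also has a -3.0 kcal/mol reaction energy between the minima at the two ends of the path, in electronic energy at B3LYP-D3(BJ)/def2-SVP in the gas phase.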